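The bonds to make and to break can be read straight off the labels in `COC[C-:5]([CH:9]=[CH2:8])[N+:2]#[C:4]C>>COC[C:5]1=[CH:9][CH2:8][C:4](C)=[N:2]1`. As drawn, from left to right, this step is a 1,5-electrocyclisation of a C-vinyl nitrile ylide. Reading it like a scheme from a colleague, one bond is new: C4-C8 forms. Nothing comes apart completely, so the rest of the work is bookkeeping on bonds that stay in place.

The starting material `[CH2:8]=[CH:9][C-:5](COC)[N+:2]#[C:4]C` has no ring. The stretch that reacts runs from one end to the other as C8, C9, C5, N2, C4. There is a double bond between C8 and C9, a single bond from C9 to C5, a single bond from C5 to N2, and a triple bond from N2 to C4. The formal charges sit side by side, minus on C5 and plus on N2, and the molecule as a whole is neutral.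

The product `COC[C:5]1=[CH:9][CH2:8][C:4](C)=[N:2]1` is a ring of five atoms, four of them carbon and one nitrogen, and it carries no formal charge. Joining the two ends of the reacting stretch closes that ring. C9-C8 drops to a single bond. C5-C9 rises to a double bond. C4-N2 goes from the triple bond of the starting material to a double bond in the ring. C5-N2 is drawn as a single bond on both sides.

Now the groups on the reacting atoms. C5 bears the methoxymethyl group, attached through its methylene carbon, which puts the ether oxygen one carbon away from C5. C4 bears a methyl group. C9 carries one hydrogen and nothing else, and C8 is a bare methylene end with two hydrogens, on both sides of the arrow. N2 has no substituent in either structure. The new bond C4-C8 therefore joins the carbon with the methyl group to the unsubstituted methylene end. In the ring, C5 stands between N2 and C9, and C4 stands between N2 and C8.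

A bond's progress is the share made of its change in Wiberg bond order from end to end of the path; the energies, electronic, in the gas phase, at B3LYP-D3(BJ)/def2-SVP, count from the minimum at the reactant end of the path. The step has a barrier of 12.8 kcal/mol and a reaction energy of -42.1 kcal/mol. At the saddle point C4-C8 measures 2.42 Å (bond order 0.32). There the forming bond has come 25% of its way; in its class, 66 steps computed alike, the median is 25% and eight of ten lie between 24% and 25%: this step lies at the upper edge of that span, within a point of its end. Up to a reaction energy of -42.9 kcal/mol, their median, these steps make up the more downhill half, with saddle points at a median of 24%; the other half at 25%: within a point of each other: in this class the two halves do not part; this step is of the less downhill half. Beside two other classes computed alike, from the most downhill on, each with its median reaction energy and the median of how far the bonds have come at its saddle points: this step's class, 66 steps: -42.9 kcal/mol, 25%; a hetero-Diels-Alder reaction of a heterodiene with an alkene, 153 steps: -28.7 kcal/mol, 36%; a [1,5]-sigmatropic hydrogen shift, 624 steps: -1.7 kcal/mol, 49%. A next step of this step's class has one point to allow for around the class's median: eight of ten or more of its steps keep within that. On the same geometries the more reliable ωB97M-V/def2-TZVP gives this step a reaction energy of -51.5 kcal/mol. At ωB97M-V/def2-TZVP the median reaction energy for this step's class would be about -51 kcal/mol in place of -42.9 kcal/mol.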